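`CO[c:9]1o[cH:4][cH:5][cH:1]1.c1csc([CH:8]=[O:6])c1`

One group changes: on C9 of the furan ring we take away the methoxy group and put a bromo group in its place. Everything else on the board stays as drawn. Both furans, `COc1ccco1` and `Brc1ccco1`, meet one and the same aldehyde, `O=Cc1cccs1`. Let us write out the two reactions with their labels, `CO[c:9]1o[cH:4][cH:5][cH:1]1.c1csc([CH:8]=[O:6])c1>>CO[C@:9]12O[C@H:4]([CH:5]=[CH:1]1)[C@@H:8](c1cccs1)[O:6]2` for the methoxy member and `Br[c:9]1o[cH:4][cH:5][cH:1]1.c1csc([CH:8]=[O:6])c1>>Br[C@:9]12O[C@H:4]([CH:5]=[CH:1]1)[C@@H:8](c1cccs1)[O:6]2` for the bromo member.

Now we read the drawings. Two bonds form: C4-C8, from a ring carbon to the aldehyde carbon, and C9-O6, from the other ring carbon beside the ring oxygen to the aldehyde oxygen. C8-O6 drops to a single bond, and C5-C1 rises to a double bond. The furan ends up as a bridged ring system, and the aldehyde carbon and oxygen are built into the bridge.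

Where, then, does our change sit? It sits directly on C9, an atom that gains a bond. C4, the carbon of the other new bond, lies two bonds away from C9 through the ring oxygen. That leaves us some questions. How high is the barrier with each group? Does the new bond at C9 answer to the swap, or the one at C4, or both? And where does each reaction end?

We need a convention for the energies: barriers are counted from the separated molecules; unless something else is named they are given in electronic energy, in the gas phase, at ωB97M-V/def2-TZVP//B3LYP-D3(BJ)/def2-SVP. For the one swap at C9, the calculation says that from the methoxy member to the bromo member the barrier in electronic energy above the separated molecules at ωB97M-V/def2-TZVP//B3LYP-D3(BJ)/def2-SVP in the gas phase goes up by 10.0 kcal/mol, from 17.1 kcal/mol to 27.1 kcal/mol.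

Let us turn to the two transition states, one at a time, and agree on a yardstick: bond orders are Wiberg bond orders in the IAO basis, at B3LYP-D3(BJ)/def2-SVP. C9 carries the changed group. The bond to ask about next is C9-O6. How far has it come? In the calculation, the share of its change in bond order that C9-O6 has made at the transition state of the bromo member, 43%, is larger than that at the transition state of the methoxy member, 34%.

And what about the other new bond, C4-C8? Here the two members are about the same in the mean share of their change in bond order that the two forming bonds have made and the share of its change in bond order that C4-C8 has made, all at the transition state.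

Let us stay with the methoxy member for a moment. Which of its two new bonds has come further? The computed structure answers that C4-C8 is further along than C9-O6 at the transition state of the methoxy member.

How evenly do the two bonds change in each member? We find that the synchronicity at the transition state of the bromo member, 0.82, is larger than that at the transition state of the methoxy member, 0.68. And where on the path do these saddle points stand? Computed for both, the transition state is central in both members.

That brings us to the end of the step, the bridged products `CO[C@@]12C=C[C@@H](O1)[C@@H](c1cccs1)O2` and `Br[C@@]12C=C[C@@H](O1)[C@@H](c1cccs1)O2`. Between the two sides of each reaction, the reaction energy in electronic energy between the separate, relaxed molecules of the two sides at ωB97M-V/def2-TZVP//B3LYP-D3(BJ)/def2-SVP in the gas phase for the bromo member, 4.0 kcal/mol, is higher than that for the methoxy member, -3.2 kcal/mol.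

Last on the board, the barrier in electronic energy above the separated molecules at B3LYP-D3(BJ)/def2-SVP in the gas phase for the bromo member, 26.9 kcal/mol, is higher than that for the methoxy member, 16.5 kcal/mol.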